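Notes to self, one step to work through: `FC(F)(F)[S@@:4](=[O:9])[S:6][CH:7]1CCCC1>>FC(F)(F)[S:4][OH:9].C1CC[C:7](=[S:6])C1`.

The forecaster pictured O9 on S4 reaching over to H7 on the ring carbon C7. The forecaster reasoned that H7 would migrate to O9 and that S6-S4 would break on the way. The electrons left on C7 should collapse into a double bond to S6.

As drawn, from left to right, this step is a syn elimination of a thiosulfinate over five centres, giving a thiocarbonyl compound and a sulfenic acid.

Reading the drawing: S4 carries the trifluoromethyl group and O9, and it is bonded to S6. S6 sits on C7 of a five-membered carbon ring, and C7 bears H7. Two bonds break, H7-C7 and S6-S4, and one forms, H7-O9. C7-S6 rises to a double bond and S4-O9 drops to a single bond.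

Then the height of the barrier, from the structures alone. The forecaster argued that the sulfur-sulfur bond would be long, weak and easy to cleave. It reasoned that the trifluoromethyl group would pull electron density from S4. The forecaster thought this would make S4 a good leaving centre and would help the departing fragment. It also expected O9 to be somewhat less basic. The forecaster judged that these effects should partly cancel and leave a net help to the elimination. It expected the ring to offer H7 in a favourable geometry for the cyclic arrangement. Organising that arrangement should cost entropy, but the forecaster mistakenly reasoned that two product molecules would offset the cost; the entropy of their separation is gained only after the transition state and does not lower the barrier. From these points the forecaster guessed one figure for the free-energy barrier.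

The geometry came next in its reasoning. The forecaster assumed that a cyclic elimination of this kind would be fairly synchronous. It expected H7-C7 to be stretched and S6-S4 to be elongated, and it guessed a length for each. The forecaster reasoned that both bonds would be partway along, and it concluded that the transition state should be central.

Now the calculation, and how high the step is. For the energies, the setting, unless another is named: free energy (harmonic, 1 M), PBE0-D3(BJ)/def2-TZVP//B3LYP-D3(BJ)/def2-SVP, the gas phase, with a barrier measured from the reactant at its lowest located minimum. The calculation gives a barrier that comes to 21.9 kcal/mol above the reactant at its lowest located minimum, in free energy (harmonic, 1 M) at PBE0-D3(BJ)/def2-TZVP//B3LYP-D3(BJ)/def2-SVP in the gas phase. The blind forecast of 23.0 kcal/mol for the barrier in free energy (harmonic, 1 M) above the reactant at its lowest located minimum at PBE0-D3(BJ)/def2-TZVP//B3LYP-D3(BJ)/def2-SVP in the gas phase turned out 1.1 kcal/mol too high, which counts as a hit.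

On the product side stands a reaction energy of 3.1 kcal/mol between the separate, relaxed molecules of the two sides, in free energy (harmonic, 1 M) at PBE0-D3(BJ)/def2-TZVP//B3LYP-D3(BJ)/def2-SVP in the gas phase.

Next, the geometry of the saddle point. Take the bond that H7 leaves: the path has H7-C7 at 1.10 Å at the reactant end of the path, then H7-C7 at 1.31 Å at the transition state. The forecast of 1.35 Å for H7-C7 turned out 0.04 Å too long, which counts as a hit.

On the sulfur side, the optimised path has S6-S4 at 2.19 Å at the reactant end of the path, then S6-S4 at 2.61 Å at the transition state. The forecast of 2.55 Å for S6-S4 turned out 0.06 Å too short, which counts as a hit.

The bond that H7 enters shows H7-O9 at 1.28 Å, then H7-O9 at 0.99 Å at the product end of the path.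

Now the electrons. Charges are IAO charges and bond orders are Wiberg bond orders in the IAO basis, at B3LYP-D3(BJ)/def2-SVP. The migrating hydrogen carries 0.15 e on H7 at the reactant end of the path and 0.23 e on H7 at the transition state. The ring carbon carries -0.17 e on C7 at the reactant end of the path and -0.21 e on C7 at the transition state.

For the bonds at the saddle point, the calculation has an H7-C7 bond order of 0.47 beside an H7-O9 bond order of 0.41. The bond order of H7-C7 at the transition state, 0.47, is larger than that of S6-S4, 0.38. Beside these stand a C7-S6 bond order of 1.35 at the transition state and an S4-O9 bond order of 1.12.

How far has each bond come? On average the three forming and breaking bonds stand at 51% of their change in bond order. H7-O9, H7-C7 and S6-S4 are about equally far along at the transition state. Along the path the bonds change in one stage. The blind forecast that the transition state would be central holds: the saddle point is central. This step's reaction energy is better taken from ωB97M-V/def2-TZVP, which on the same geometries gives -2.1 kcal/mol in free energy. In free energy the step is therefore downhill, not uphill.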